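What happens to this cycloaddition if the methyl group on the diene is replaced by a methoxy group?

Good question, and we can begin with the drawing alone. The methyl member is `C[C:5]1=[CH:9][CH:2]=[CH:1]C1.CC(=O)OC[CH:6]=[O:4]>>CC(=O)OC[C@H:6]1[C@@H:1]2C[C@@:5](C)([CH:9]=[CH:2]2)[O:4]1`. Its diene, `C[C:5]1=[CH:9][CH:2]=[CH:1]C1`, is a five-membered ring with the methyl group on C5, and its partner, the aldehyde `CC(=O)OC[CH:6]=[O:4]`, brings C6 and O4 from the carbonyl. The methoxy member uses the same aldehyde with the diene `CO[C:5]1=[CH:9][CH:2]=[CH:1]C1`, where a methoxy group stands on that same C5. Nothing else differs.

Now follow the atoms. Two bonds form, C1-C6 and C5-O4. C2-C9 rises to a double bond, C1-C2 and C9-C5 each drop to a single bond, and C6-O4 drops to a single bond as well. The product of the methyl member is `CC(=O)OC[C@@H:6]1[O:4][C@:5]2(C)[CH:9]=[CH:2][C@H:1]1C2`, and that of the methoxy member is `CO[C@@:5]12[CH:9]=[CH:2][C@@H:1](C1)[C@H:6](COC(C)=O)[O:4]2`. The group we changed therefore sits directly on an atom that gains a new bond, the one to O4.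

What might that do to the barrier? The forecaster reasoned that electron density would flow from the diene into the carbonyl. It thought that positive charge would build on C5 during the closing of C5-O4. A methoxy group on C5 should stabilise that charge directly with an oxygen lone pair. A methyl group should help in the same direction to a much smaller degree. The forecaster concluded that the methoxy member would have the lower barrier, and it guessed a size for the gap as well.

The level is ωB97M-V/def2-TZVP//B3LYP-D3(BJ)/def2-SVP in the gas phase, the energies are given in electronic energy and a barrier is counted from the separated molecules, unless something else is named. On the order of the two barriers, the blind forecast that the methoxy member would have the lower barrier holds: the barrier in electronic energy above the separated molecules at ωB97M-V/def2-TZVP//B3LYP-D3(BJ)/def2-SVP in the gas phase for the methoxy member, 11.1 kcal/mol, is lower than that for the methyl member, 14.9 kcal/mol. The blind forecast of 4.0 kcal/mol for the gap by which the methoxy member would lie below the other, both barriers taken in electronic energy above the separated molecules at ωB97M-V/def2-TZVP//B3LYP-D3(BJ)/def2-SVP in the gas phase, came out 0.2 kcal/mol too large, which counts as a hit. Going from the methyl group to the methoxy group, the barrier in electronic energy above the separated molecules at ωB97M-V/def2-TZVP//B3LYP-D3(BJ)/def2-SVP in the gas phase of the methoxy member lies 3.8 kcal/mol below that of the methyl member. Taken at the level of the geometries, the barrier in electronic energy above the separated molecules at B3LYP-D3(BJ)/def2-SVP in the gas phase for the methoxy member, 7.1 kcal/mol, is lower than that for the methyl member, 11.4 kcal/mol.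

Now let us look at each transition state, one bond at a time. By bond order is meant the Wiberg bond order in the IAO basis, at B3LYP-D3(BJ)/def2-SVP. The group we changed stands on C5, and C5 is one end of C5-O4. We take that bond now. In distance, C5-O4 at the transition state of the methyl member, 2.12 Å, is shorter than that bond at the transition state of the methoxy member, 2.23 Å. Measured by bond order, the share of its change in bond order that C5-O4 has made at the transition state of the methyl member, 33%, is larger than that at the transition state of the methoxy member, 24%. Then we turn to the other new bond, C1-C6, where the two members are about the same in the C1-C6 distance and the share of its change in bond order that C1-C6 has made, all at the transition state. Taking the two bonds of one structure at a time, at the transition state of the methyl member, C1-C6 is further along than C5-O4, and at the transition state of the methoxy member, C1-C6 is further along than C5-O4. Where the step ends, the reaction energy in electronic energy between the separate, relaxed molecules of the two sides at ωB97M-V/def2-TZVP//B3LYP-D3(BJ)/def2-SVP in the gas phase for the methyl member, -16.3 kcal/mol, and that for the methoxy member, -15.7 kcal/mol, are about the same.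

Does the C5-O4 distance at the transition state go along with the barrier in this pair?

In this pair the lower barrier in electronic energy above the separated molecules at ωB97M-V/def2-TZVP//B3LYP-D3(BJ)/def2-SVP in the gas phase goes with the longer C5-O4 distance at the transition state.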